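`N#C[C:5]#[N+:2][N-:7]c1ccccc1.C1COC([C:3]#[N:8])O1`

I start with what stays put. Both reactions use the same partner, `N#C[C:5]#[N+:2][N-:7]c1ccccc1`, with a phenyl group on N7 and a cyano group on C5. Both bring a second cyano group to it, with carbon C3 and nitrogen N8. I write one reaction out in full: `N#C[C:5]#[N+:2][N-:7]c1ccccc1.C1COC([C:3]#[N:8])O1>>N#C[c:5]1[n:2][n:7](-c2ccccc2)[c:3](C2OCCO2)[n:8]1`. Two bonds form, C5-N8 and N7-C3. The new ring runs through C5, N2, N7, C3 and N8.

Now the one change. It is the group on C3. One reaction brings the 1,3-dioxolan-2-yl group, in `[N:8]#[C:3]C1OCCO1`. The other brings the oxazol-2-yl group, in `[N:8]#[C:3]c1ncco1`. C3 is itself a reacting atom. The change therefore sits directly on an atom that takes on a new bond. N8 is bonded to C3 and carries no group of its own.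

That leaves me with questions. How high is each barrier? Does the group touch N7-C3 alone, or C5-N8 as well?

I fix the energy convention now. Here the level is ωB97M-V/def2-TZVP//B3LYP-D3(BJ)/def2-SVP in the gas phase, energies are told in electronic energy and a barrier is measured from the separated molecules, save where something else is named. In the calculation, going from the 1,3-dioxolan-2-yl member to the oxazol-2-yl member raises the barrier in electronic energy above the separated molecules at ωB97M-V/def2-TZVP//B3LYP-D3(BJ)/def2-SVP in the gas phase by 1.5 kcal/mol, from 3.8 kcal/mol to 5.3 kcal/mol.

Next I open the two transition states, and I fix what charge and bond order mean. The charges are IAO charges and the bond orders are of Wiberg's kind, in the IAO basis, at B3LYP-D3(BJ)/def2-SVP. I begin at the changed atom, with N7-C3. In the optimised structures, N7-C3 at the transition state of the oxazol-2-yl member, 2.38 Å, is longer than that bond at the transition state of the 1,3-dioxolan-2-yl member, 2.32 Å. Then the other new bond, C5-N8. Here C5-N8 at the transition state of the 1,3-dioxolan-2-yl member, 2.12 Å, is longer than that bond at the transition state of the oxazol-2-yl member, 2.05 Å.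

How do the two new bonds compare inside each member? C5-N8 at the transition state of the 1,3-dioxolan-2-yl member, 2.12 Å, is shorter than N7-C3, 2.32 Å. For the second member, N7-C3 at the transition state of the oxazol-2-yl member, 2.38 Å, is longer than C5-N8, 2.05 Å.

What charge sits on the two atoms of the cyano group? As computed, the charge on C3 at the transition state of the 1,3-dioxolan-2-yl member, 0.11 e, is more negative than that at the transition state of the oxazol-2-yl member, 0.16 e. At its partner atom, the charge on N8 at the transition state of the 1,3-dioxolan-2-yl member, -0.23 e, is more negative than that at the transition state of the oxazol-2-yl member, -0.19 e. And on the atoms C5 and N7? The two members are about the same in the charge on C5 and the charge on N7, all at the transition state.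

Where do the saddle points stand on the path? The transition state is early in both members.

Where does each step end? The reaction energy in electronic energy between the separate, relaxed molecules of the two sides at ωB97M-V/def2-TZVP//B3LYP-D3(BJ)/def2-SVP in the gas phase for the 1,3-dioxolan-2-yl member, -89.4 kcal/mol, and that for the oxazol-2-yl member, -88.5 kcal/mol, are about the same.

I come back to the barrier. Does it go along with the C5-N8 distance here?

In this pair the lower barrier in electronic energy above the separated molecules at ωB97M-V/def2-TZVP//B3LYP-D3(BJ)/def2-SVP in the gas phase goes with the longer C5-N8 distance at the transition state.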